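On seeing `FC(F)[C@@H:2]([CH:5]=[CH2:4])[O:3][C:8]#[N:6]` set beside `FC(F)/[CH:2]=[CH:5]/[CH2:4][N:6]=[C:8]=[O:3]`, the forecaster thought of a sigmatropic shift passing through a cyclic arrangement of the reacting atoms. The drawn structures allow that reading. C2 carries the difluoromethyl group, the vinyl group and O3 of the cyanate group. In the product N6 is joined to C4, C2 has parted from O3, C8-N6 has dropped from a triple to a double bond, O3-C8 has risen from a single to a double bond, and the carbon-carbon double bond stands in the neighbouring position of the allyl unit. The new bond is N6-C4, which forms. The bond given up is O3-C2, which breaks.

The forecaster reasoned that the step should release much energy, since it judged the isocyanate to be more stable than the cyanate and the internal alkene more stable than the terminal one. From this the forecaster concluded that the transition state would come early on the path. Both partial bonds were expected to be long, and the forming one was expected to be longer than the breaking one. The forecaster argued that the breaking bond would tend to run ahead and would place some positive character on C2. It thought that the difluoromethyl group should resist this character, so the barrier should stand somewhat above that of an unsubstituted allyl cyanate. The forecaster assumed that the same resistance would keep the carbon-oxygen bond from stretching too much before nitrogen engages. Nothing at the unsubstituted end C4 was expected to stand in the way of the nitrogen atom. The barrier as a whole was expected to be that of an easy thermal rearrangement.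

The geometry comes before the energy. At the optimised saddle point the reacting atoms form a ring of six atoms, and the vibrational analysis yields a single imaginary frequency of 282i cm-1. The bond being made is taken up at this point, with N6-C4 measuring 2.45 Å at the transition state, against N6-C4 measuring 1.44 Å at the product end of the path. The blind forecast of 2.15 Å for N6-C4 at the transition state came out 0.30 Å too short. The bond being given up has O3-C2 measuring 1.47 Å at the reactant end of the path, and the saddle point shows O3-C2 measuring 1.99 Å at the transition state. For this distance, the forecast of 1.95 Å for O3-C2 came out 0.04 Å too short, which counts as a hit.

How far each of the two bonds has changed is a question for bond orders. A word on definitions is needed: the bond orders are of Wiberg's kind, in the IAO basis and the charges are IAO charges, at B3LYP-D3(BJ)/def2-SVP. By that count N6-C4 has covered 18% of the way to its product bond order at the transition state, while O3-C2 has covered 57% of the way to its product bond order. The sequence is stated directly: along the path N6-C4 lags behind O3-C2. The charges at the two atoms of the cleaving bond can be set beside their starting values. The analysis assigns O3 with a charge of -0.30 e at the reactant end of the path and O3 with a charge of -0.39 e at the transition state. The carbon partner appears as C2 with a charge of 0.07 e at the reactant end of the path and C2 with a charge of 0.00 e at the transition state. By these charges, the forecast that C2 would take on some positive character does not hold. The two bonds can also be averaged: on average the two forming and breaking bonds stand at 38% of their change in bond order. As to where the saddle point lies on the path, the blind forecast that the transition state would be early holds: the transition state is early.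

The energies remain, and their convention has to be fixed. Throughout, energies are given in free energy (harmonic, 1 M) at ωB97M-V/def2-TZVP//B3LYP-D3(BJ)/def2-SVP in the gas phase, unless something else is named, and a barrier is counted from the minimum at the reactant end of the path. The two ends of the path are separated by a -27.6 kcal/mol reaction energy in free energy (harmonic, 1 M) between the minima at the two ends of the path at ωB97M-V/def2-TZVP//B3LYP-D3(BJ)/def2-SVP in the gas phase. The climb to the saddle point comes out as a barrier of 19.1 kcal/mol in free energy (harmonic, 1 M) above the minimum at the reactant end of the path at ωB97M-V/def2-TZVP//B3LYP-D3(BJ)/def2-SVP in the gas phase. The blind forecast of 24.0 kcal/mol for the barrier in free energy (harmonic, 1 M) above the minimum at the reactant end of the path at ωB97M-V/def2-TZVP//B3LYP-D3(BJ)/def2-SVP in the gas phase came out 4.9 kcal/mol too high.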